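Take the drawn structures: `C(CCn1nc2cc(ccc2c1N1CCN(CC1)C([CH:6]=[CH2:7])=O)-c1cc(F)ccc1)(C)(C)C.c1(ccc(cc1)F)[C:9]#[N+:8][O-:2]>>c1(ccc(cc1)[C:9]1[CH2:7][C@@H:6]([O:2][N:8]=1)C(N1CCN(CC1)c1c2c(cc(-c3cc(ccc3)F)cc2)nn1CCC(C)(C)C)=O)F`. On the left the substrate carries a terminal double bond between C6 and C7. C6 is bonded to the amide carbonyl, and C7 is a methylene end. The fluorophenyl nitrile oxide carries its aryl ring on C9. C9 is joined to N8, and N8 is joined to O2. On the right C7-C9 forms and C6-O2 forms. The product holds a new five-membered ring. As drawn, the step is a cycloaddition of a nitrile oxide to a terminal alkene.

What would somebody reason from these structures? The forecaster was shown the structures, the bonds that change, the method and the questions, and no number. The forecaster reasoned that C9 could engage best at C7, the unsubstituted terminal carbon. It thought C6 harder to reach because C6 carries the amide carbonyl. It reasoned that O2 would keep a longer contact, because the carbon-carbon bond should gain more of the overlap early on. The forecaster judged the amide a weak acceptor, so the gap between the two contacts should stay within bounds. The forecaster expected C7-C9 to be the shorter contact at the transition state and C6-O2 to be noticeably longer.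

And the height of the barrier? The forecaster thought nitrile oxides reactive dipoles, and it reasoned that forming the strong new bonds should pay for bending the linear dipole. It reasoned that attractive contacts between the large partners would be partly lost at the tight transition state, and that this should raise the barrier somewhat. It expected little effect from the para-fluoro group. The forecaster concluded with one figure for the barrier.

What does the calculation say about the energies? Both geometries and energies are those of a neural network potential named OrbMol v2. The potential was trained to match ωB97M-V with def2-TZVPD. Energies and geometries both carry a correction from a small network trained on similar steps at the potential's target DFT level. Values are gas-phase electronic energy, counted from the complex of both partners.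

How do the two sides of the drawn reaction compare? The step carries a -40.6 kcal/mol reaction energy, from start to end of the path.

How high does the step climb? The calculation places before it a 19.3 kcal/mol barrier. The blind guess of 14.0 kcal/mol for the barrier was 5.3 kcal/mol too low. The start is one located arrangement of the partners, in one conformer, which need not be the lowest.

What does the transition state look like? GFN2-xTB gave the Wiberg bond orders and the charges. The two new contacts show a C7-C9 bond order of 0.30 in the transition state and a C6-O2 bond order of 0.18. Inside the partners the optimised structure shows a C7-C6 bond order of 1.64, a C9-N8 bond order of 2.07 and an N8-O2 bond order of 1.37.

How long is the new carbon-carbon bond in these pictures? The computed structures have C7-C9 at 1.50 Å at the end of the path, against C7-C9 measuring 2.11 Å at the saddle. The forecast of 2.20 Å for C7-C9 proved 0.09 Å too long.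

The new bond to oxygen is the remaining question. Here the computed structures have C6-O2 of length 1.44 Å at the product end, against C6-O2 measuring 2.29 Å at the saddle. The forecast of 2.45 Å for C6-O2 proved 0.16 Å too long.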